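`N#C[C:6]#[N+:9][O-:7].CO[C:2]1=[CH:1]CCC1=O>>CO[C@@:2]12C(=O)CC[C@@H:1]1[C:6](C#N)=[N:9][O:7]2`

`N#C[C:6]#[N+:9][O-:7].C[C:2]1=[CH:1]CCC1=O>>C[C@@:2]12C(=O)CC[C@@H:1]1[C:6](C#N)=[N:9][O:7]2`

The pair shown is made of two reactions of a single class: from left to right as drawn, a 1,3-dipolar cycloaddition of a nitrile oxide to an alkene each time.

Both reactions take the same nitrile oxide on the left-hand side: a chain of C6, N9 and O7, with a cyano group on C6, a triple bond C6-N9, a positive charge on N9 and a negative charge on O7. Its partner in the methoxy member and in the methyl member is a five-membered carbon ring with a ketone and the double bond C1-C2; C2 is next to the ketone carbon, and C1 carries a hydrogen. The right-hand side of each reaction is one molecule with two fused five-membered rings. The new ring is made of C1, C6, N9, O7 and C2, and it shares C1-C2 with the old one. Two bonds form: C6-C1 and O7-C2. C1-C2 drops to a single bond, C6-N9 is a double bond on the right-hand side, and the two formal charges are gone. The one changed group stands on C2: a methoxy group, bonded through its oxygen, in the methoxy member, and a methyl group in the methyl member. On both sides it is bonded directly to C2, one of the atoms whose bonds change; on the right-hand side the same carbon also carries O7.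

Right-hand side less left-hand side, taken between the separate, relaxed molecules of the two sides: that is either member's reaction energy; the reaction energies compared come from the single level B3LYP-D3(BJ)/def2-SVP, for the gas phase; the same structures, optimised at B3LYP-D3(BJ)/def2-SVP, are used for both kinds of energy, and the harmonic frequencies come from that level; which member has the lower, that is the more negative, reaction energy is said only for differences above 1.0 kcal/mol; in the zero-point-corrected energy each molecule's electronic energy is raised by the zero-point energy of its harmonic vibrations.

In electronic energy the methoxy member shows a reaction energy of -38.6 kcal/mol, the methyl member one of -36.4 kcal/mol; the two differ by 2.2 kcal/mol, with the methoxy member the lower.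

The methoxy member's reaction energy in the zero-point-corrected energy amounts to -36.0 kcal/mol, the methyl member's to -33.3 kcal/mol, so that the methoxy member lies 2.7 kcal/mol lower.

Subtracting the methoxy member's reaction energy from the methyl member's gives the energy of a formal exchange: the methyl member's reaction forwards, the methoxy member's backwards.

On going from electronic energy to the zero-point-corrected energy the reaction energy of the methoxy member shifts by +2.6 kcal/mol, the one of the methyl member by +3.1 kcal/mol; the difference between the two changes by 0.5 kcal/mol, from +2.2 kcal/mol to +2.7 kcal/mol.

For this class the count runs over 865 pairs, which draw on 961 reactions: 0.3 kcal/mol is the median size of a difference's change, 3.8 kcal/mol that of a reaction energy's shift; in eight pairs out of ten the change is 0.6 kcal/mol or less; a lower member is named in electronic energy in 624 pairs; in the zero-point-corrected energy that member stays lower in 595, gives way in none, and the call is too close in 29; this pair is part of that count.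

In the case of one more pair from this class, carry the difference in electronic energy over unchanged; eight times out of ten the difference in the zero-point-corrected energy lies within 0.6 kcal/mol of that; of the 624 ranked pairs the ranking survives in 595; one reaction energy alone shifts by 3.8 kcal/mol in the median, at least double the 0.3 kcal/mol of a difference; the counts compare one setting with the other and give no verdict on the harmonic treatment.

This pair's own difference changes by 0.5 kcal/mol between the two settings, within the rule's 0.6 kcal/mol; and the methoxy member keeps the lower reaction energy from electronic energy to the zero-point-corrected energy.

How often such an estimate holds was counted on some computed cases of the class; for further cases it may hold less often.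

The electronic reaction energies are better taken from ωB97M-V/def2-TZVP, which on the same geometries gives -48.9 kcal/mol for the methoxy member and -46.8 kcal/mol for the methyl member.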